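The forecaster could see two drawn structures, the list of bonds that change, and the method that was to be applied; it could see no geometry of the saddle point and no energy. The reactant is `C[C@H:6]([OH:4])[CH:9](O)[OH:1]` and the product is `C[C@@H:6]([OH:1])[CH:9](O)[OH:4]`. In the reactant C6 bears a methyl group, a hydrogen and the hydroxyl oxygen O4, while its neighbour C9 bears a hydrogen and two hydroxyl groups, one of them with the oxygen O1. In the product O1 stands on C6 and O4 stands on C9. Four bonds change between the two drawings. C9-O4 forms and C6-O1 forms. C9-O1 breaks and C6-O4 breaks. The bond that joins C6 to C9 is drawn alike on both sides, and no bond to hydrogen changes. The four reacting atoms, two carbons and two oxygens, make up a ring of four atoms at the transition state. Apart from the labels, the two drawings differ only in the stereodescriptor at C6.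

From that last point the forecaster reasoned that reactant and product should be mirror images of equal electronic energy. It reasoned further that the transition state should relate O1 and O4 by a mirror plane, so that the breaking and the forming carbon-oxygen bond at C9 should have the same length. The forecaster pictured each oxygen as bridging both carbons through partial bonds. These partial bonds were expected to be stretched beyond an ordinary single bond and to stop short of rupture. The forecaster argued that two degenerate sides should place the transition state centrally between them. On the barrier, the forecaster thought that two carbon-oxygen bonds would have to give way while their replacements were only partly made. It reasoned that a small ring, with nothing around it to carry charge, would add to the cost. The forecaster assumed that the methyl group on C6 and the remaining hydroxyl group on C9 would ease the positive character on the carbons somewhat. The barrier was nonetheless expected to lie beyond thermal reach.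

The RGD1 data set gives the saddle point and the energies: electronic energies at B3LYP-D3/TZVP in the gas phase, each side as the set optimised it. Ours, on the set's geometries, are the bond orders (Wiberg, IAO basis) and the IAO charges, at B3LYP-D3(BJ)/def2-SVP. The set assigned the saddle point to this reaction with a trained classifier, and it reports no path followed from it at a DFT level.

The geometry at C9 is the place to begin, where one oxygen is exchanged for the other. The optimised saddle point has C9-O4 at 2.02 Å at the transition state. For this forming bond, the forecast of 1.95 Å for C9-O4 was 0.07 Å too short, which counts as a hit. Its breaking counterpart at the same carbon appears as C9-O1 at 2.02 Å. The forecast of 1.95 Å for C9-O1 was 0.07 Å too short, which counts as a hit. At the other carbon of the ring the structure shows C6-O1 at 1.97 Å and C6-O4 at 1.97 Å. Setting the two carbons side by side: C9-O4 at the transition state, 2.02 Å, is longer than C6-O1, 1.97 Å.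

The bond orders describe the same ring in electronic terms. At C9 they come out as a bond order of 0.32 for C9-O4 at the transition state and a bond order of 0.32 for C9-O1; at C6 the analysis yields a bond order of 0.38 for C6-O1 and a bond order of 0.38 for C6-O4. Expressed as shares of each bond's change, C9-O1 has made 70% of its change in bond order, and C9-O4 has made 30% of its change in bond order. For the pair at C6, C6-O4 has made 63% of its change in bond order, and C6-O1 has made 37% of its change in bond order. Within the ring, at the transition state, C9-O1 is further along than C9-O4, and C6-O4 is further along than C6-O1 at the transition state. The spread among the four shares is condensed into a synchronicity of 0.78 at the transition state. As for the whole set, on average the four forming and breaking bonds stand at 50% of their change in bond order at the transition state. Regarding the position of the saddle point between the two sides, the blind forecast that the transition state would be central holds: this is a central transition state.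

The energies remain. The two sides are separated by a reaction energy that comes to 0.0 kcal/mol. For the way back the data set has a reverse barrier of 79.1 kcal/mol above the product. In the forward direction the exchange of the two hydroxyl groups has a barrier of 79.1 kcal/mol above the reactant. Against that figure, the blind forecast of 68.0 kcal/mol for the barrier was 11.1 kcal/mol too low.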